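What could the forecaster see, and what not? The forecaster had the drawn structures and the level of the calculation, and no number from it: no energy, no length, no picture of the saddle point. A sceptic starts at the same place, with the drawing.

The step as drawn is `[CH2:7]=[O+:6][O-:2].CO/[CH:8]=[CH:4]/C=O>>CO[C@H:8]1[CH2:7][O:6][O:2][C@@H:4]1C=O`. The step drawn here, read from left to right, is a 1,3-dipolar cycloaddition of a carbonyl oxide to an alkene. Partner A is `[CH2:7]=[O+:6][O-:2]`, which bears O2, O6 and C7, and partner B is `CO/[CH:8]=[CH:4]/C=O`, which bears C4 and C8.

What can anyone read off these structures? O6 stands in the middle of the dipole and carries the positive formal charge, with C7 at one end and O2, bearing the negative formal charge, at the other. C7 carries two hydrogens. In partner B, C8 bears the methoxy group and C4 bears the formyl group. Two bonds form, C7-C8 and O2-C4. C7-O6 drops to a single bond, and C8-C4 drops to a single bond. The drawn product holds a ring of five atoms, two oxygens and three carbons.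

What would somebody conclude from that alone? The forecaster reasoned that a carbonyl oxide is a highly reactive dipole. It reasoned that the frontier orbitals of the dipole would lie close to those of an alkene, so that the electronic barrier should be small. The forecaster argued that most of the free-energy cost would come from bringing two molecules together and freezing their motions. From these two parts the forecaster inferred a figure for the barrier.

The forecaster reasoned, mistakenly, that the methoxy group on C8 would make C8 the natural partner for the electrophilic carbon C7; that group in fact makes the far carbon, C4, the nucleophilic end of the alkene. It reasoned, also mistakenly, that the formyl group on C4 would make C4 the partner for the nucleophilic oxygen O2; that group in fact makes C8 the electrophilic end. The forecaster judged that O2-C4 would be the shorter of the two forming bonds at the transition state. The forecaster reasoned that so reactive a dipole would reach the transition state before much bonding had developed. Both forming bonds should stay long there, and the transition state should lie early.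

What has to be settled first is a convention. The level is ωB97M-V/def2-TZVP//B3LYP-D3(BJ)/def2-SVP in the gas phase and the energies are given in free energy (harmonic, 1 M), unless something else is named; a barrier is counted from the separated molecules. How high, then, is the climb? The calculation gives a 13.0 kcal/mol barrier in free energy (harmonic, 1 M) above the separated molecules at ωB97M-V/def2-TZVP//B3LYP-D3(BJ)/def2-SVP in the gas phase. The blind forecast of 14.0 kcal/mol for the barrier in free energy (harmonic, 1 M) above the separated molecules at ωB97M-V/def2-TZVP//B3LYP-D3(BJ)/def2-SVP in the gas phase lies 1.0 kcal/mol over the calculated value and counts as a hit.

Is there a resting point on the way up? The path has a single stage. The saddle point that joins the two ends has a single imaginary frequency of 295i cm-1. The overall balance of the step is a reaction energy in free energy (harmonic, 1 M) between the separate, relaxed molecules of the two sides at ωB97M-V/def2-TZVP//B3LYP-D3(BJ)/def2-SVP in the gas phase that comes to -46.9 kcal/mol.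

What is paid at the saddle point, and by whom? The electronic distortion energy of partner B at B3LYP-D3(BJ)/def2-SVP in the gas phase, 4.8 kcal/mol, is smaller than that of partner A, 7.8 kcal/mol. Against that stands an electronic interaction energy of -16.4 kcal/mol between the two distorted partners at the transition state at B3LYP-D3(BJ)/def2-SVP in the gas phase. Which way does charge go? A measure has to be fixed for that. For the rest of the way, the charges are IAO charges and the bond orders are of Wiberg's kind, in the IAO basis, at B3LYP-D3(BJ)/def2-SVP. Partner A has taken up 0.06 e of charge at the transition state, and partner B has given up 0.06 e of charge at the transition state. Which frontier pairing lies closer in energy? The gap from the HOMO of partner A to the LUMO of partner B at B3LYP-D3(BJ)/def2-SVP, 5.3 eV, is larger than the gap from the HOMO of partner B to the LUMO of partner A at B3LYP-D3(BJ)/def2-SVP, 4.2 eV.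

Now the geometry. How long is the carbon-carbon contact at the saddle point? The optimised structure has C7-C8 at 2.20 Å at the transition state. The forecast of 2.25 Å for C7-C8 is 0.05 Å longer than the calculated value and counts as a hit. And the contact from oxygen to carbon? The same structure has O2-C4 at 2.32 Å. The forecast of 2.12 Å for O2-C4 is 0.20 Å shorter than the calculated value. The guess that O2-C4 would be the shorter of the two forming bonds does not hold. What should these distances be set against? The path ends with C7-C8 at 1.55 Å at the product end of the path and O2-C4 at 1.41 Å.

Distances alone leave open how much bonding is present. At the saddle point the new bonds stand as C7-C8 with a bond order of 0.32 at the transition state and O2-C4 with a bond order of 0.20. The two bonds drawn double on the left of the reaction appear as C7-O6 with a bond order of 1.35 and C8-C4 with a bond order of 1.46. How far has each forming bond travelled? C7-C8 has covered 34% of the way to its product bond order, and O2-C4 has covered 20% of the way to its product bond order. On average the two forming bonds stand at 27% of their change in bond order. Where on the path does the saddle point stand? The blind forecast that the transition state would be early holds: this is an early transition state.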